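The case is `CC(C)/[CH:9]=[S+:6]/[O-:3].CO/[CH:8]=[CH:1]\C>>CO[C@@H:8]1[O:3][S:6][C@@H:9](C(C)C)[C@@H:1]1C`. Reading the drawing from the left, C9 carries an isopropyl group and one hydrogen and is doubly bonded to S6, and S6 bears O3, which is drawn with a negative formal charge against the positive charge on S6. In the other molecule, C8 carries a methoxy group and C1 a methyl group, and the two carbons share a double bond. As drawn, from left to right, this step is a 1,3-dipolar cycloaddition of a sulfine (a thiocarbonyl oxide) to an alkene. This sulfine has two forms, and this step starts from the one with the larger group on carbon across from the oxygen; its barrier and reaction energy count from that form alone. Of the two molecules, partner A is `CC(C)/[CH:9]=[S+:6]/[O-:3]`, which bears O3, S6 and C9, and partner B is `C/[CH:1]=[CH:8]\OC`, which bears C1 and C8.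

The drawn product shows what has to happen. C9-C1 is a new bond, O3-C8 is a new bond, and a ring of five atoms closes through C8, O3, S6, C9 and C1. C9-S6 drops to a single bond, and C1-C8 drops to a single bond. The carbon with the isopropyl group meets the carbon with the methyl group, and O3 meets the carbon with the methoxy group. Several matters stay open from the drawing. Do the two new bonds grow in step, and if they differ, which has come further at the saddle point? Where between reactants and product does that point lie? Which pairing of frontier orbitals stands closer? What does it cost to bend each partner into shape, and how high is the barrier?

The charges are IAO charges and the bond orders are of Wiberg's kind, in the IAO basis, at B3LYP-D3(BJ)/def2-SVP. In the optimised saddle point the new bonds stand at 2.17 Å for C9-C1 and 2.36 Å for O3-C8 at the transition state. The calculation assigns them a bond order of 0.40 for C9-C1 and a bond order of 0.22 for O3-C8. Along the path C9-C1 changes before O3-C8. C9-C1 has made 41% of its change in bond order at the transition state, and O3-C8 has made 22% of its change in bond order. The two bonds drawn double carry a bond order of 1.29 for C9-S6 and a bond order of 1.43 for C1-C8. On average the two forming bonds stand at 32% of their change in bond order, and this is an early transition state. The path has a single stage.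

The frontier orbitals come next: the gap from the HOMO of partner B to the LUMO of partner A at B3LYP-D3(BJ)/def2-SVP, 3.9 eV, is smaller than the gap from the HOMO of partner A to the LUMO of partner B at B3LYP-D3(BJ)/def2-SVP, 7.6 eV.

Energies enter here. Unless something else is named, barriers are counted from the complex of the two partners and given in electronic energy, in the gas phase, at ωB97M-V/def2-TZVP//B3LYP-D3(BJ)/def2-SVP. The calculation gives a 21.0 kcal/mol barrier at ωB97M-V/def2-TZVP//B3LYP-D3(BJ)/def2-SVP in the gas phase, in electronic energy, above the complex of the two partners. Bending the partners into shape has its price: the electronic distortion energy of partner B at B3LYP-D3(BJ)/def2-SVP in the gas phase, 7.7 kcal/mol, is smaller than that of partner A, 14.3 kcal/mol. Beside these costs stands an electronic interaction energy of -18.5 kcal/mol between the two distorted partners at the transition state at B3LYP-D3(BJ)/def2-SVP in the gas phase. The step ends with a reaction energy of -35.8 kcal/mol at ωB97M-V/def2-TZVP//B3LYP-D3(BJ)/def2-SVP in the gas phase, in electronic energy, between the minima at the two ends of the path.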